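As drawn, the acetyl(methyl)amino member is `CC(=O)N(C)[C:2]1=[CH:3][CH2:5]S[CH2:7]1>>CC(=O)N(C)[c:2]1[cH:3][cH:5]s[cH:7]1.[H][H]`, and the trifluoromethoxy member starts from `FC(F)(F)O[C:2]1=[CH:3][CH2:5]S[CH2:7]1`. Each ring has five atoms, one of them sulfur. The varied group sits on C2 in both. C2 carries neither of the bonds that break: C7-H7 breaks on its neighbour C7, and H5-C5 breaks on C5, which is joined to C2 through C3. H5-H7 forms, and the two hydrogens leave as one molecule. In the thiophene as drawn, C5-C3 and C2-C7 gain double-bond character, while C3-C2 drops to a single bond. The change therefore stands next to one atom that loses a bond, and on none.

What might such a group do to the barrier? The forecaster reasoned that the acetyl(methyl)amino group would delocalize its nitrogen lone pair into the C3-C2 double bond. It reasoned that this stabilisation would count for more in the reactant than in the transition state, which should raise that member's barrier. The forecaster thought the trifluoromethoxy group would be a weak donor with little to lose in the reactant, and it expected a mild inductive pull to lower the energy of the forming ring. The forecaster concluded that the trifluoromethoxy member would have the lower barrier, and it guessed a figure for the gap.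

The level is ωB97M-V/def2-TZVP//B3LYP-D3(BJ)/def2-SVP in the gas phase, the energies are given in electronic energy and a barrier is counted from the reactant at its lowest located minimum, unless something else is named. The blind forecast that the trifluoromethoxy member would have the lower barrier does not hold: the barrier in electronic energy above the reactant at its lowest located minimum at ωB97M-V/def2-TZVP//B3LYP-D3(BJ)/def2-SVP in the gas phase for the acetyl(methyl)amino member, 62.4 kcal/mol, is lower than that for the trifluoromethoxy member, 65.0 kcal/mol. On the size of the gap, the blind forecast of 1.5 kcal/mol for the gap by which the trifluoromethoxy member would lie below the other, both barriers taken in electronic energy above the reactant at its lowest located minimum at ωB97M-V/def2-TZVP//B3LYP-D3(BJ)/def2-SVP in the gas phase, came out 4.1 kcal/mol too large.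

What, then, is the gap itself? The barrier in electronic energy above the reactant at its lowest located minimum at ωB97M-V/def2-TZVP//B3LYP-D3(BJ)/def2-SVP in the gas phase of the trifluoromethoxy member lies 2.6 kcal/mol above that of the acetyl(methyl)amino member.

Can anything at the transition state tell the two members apart? That question needs a measure of how far each bond has come, and for this, by bond order is meant the Wiberg bond order in the IAO basis, by charge the IAO charge, at B3LYP-D3(BJ)/def2-SVP. The group stands beside C7. The next bond to ask about is C7-H7, and its partner in the comparison is H5-C5. H5-C5 and C7-H7 are about equally far along at the transition state of the acetyl(methyl)amino member, and C7-H7 and H5-C5 are about equally far along at the transition state of the trifluoromethoxy member.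

Where on the path does the saddle point sit? The transition state is central in both members.

What of the progress of all three bonds, the charges on the four reacting atoms and the evenness of the change? The two members are about the same in the mean share of their change in bond order that the three forming and breaking bonds have made, the charge on H5, the charge on C5, the charge on C7, the charge on H7 and the synchronicity, all at the transition state.

Where does each step end? The reaction energy in electronic energy between the separate, relaxed molecules of the two sides at ωB97M-V/def2-TZVP//B3LYP-D3(BJ)/def2-SVP in the gas phase for the trifluoromethoxy member, 17.8 kcal/mol, is higher than that for the acetyl(methyl)amino member, 16.1 kcal/mol.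

One more question concerns the method: what do the barriers come to at the level of the geometries? The barrier in electronic energy above the reactant at its lowest located minimum at B3LYP-D3(BJ)/def2-SVP in the gas phase for the trifluoromethoxy member, 61.6 kcal/mol, is higher than that for the acetyl(methyl)amino member, 59.0 kcal/mol.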